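Question: how high is the barrier of the step `COC(=O)[c:5]1c(=O)o[cH:1][cH:2][cH:8]1.CO/[CH:3]=[CH:4]/C>>COC(=O)[C@:5]12C(=O)O[C@H:1]([CH:2]=[CH:8]1)[C@@H:3](OC)[C@@H:4]2C`, how long are the two forming bonds at its transition state, and where on the path does that transition state stand?

The forecaster thought that the ring carbonyl and the ester group on C5 would drain electrons from the ring, and it reasoned that the alkene would supply them. As drawn, from left to right, this step is a Diels-Alder reaction of a 2-pyrone with an alkene. Partner A is `COC(=O)[c:5]1[cH:8][cH:2][cH:1]oc1=O`, which bears C1, C2, C5 and C8, and partner B is `C/[CH:4]=[CH:3]/OC`, which bears C3 and C4. Two bonds form, C5-C4 and C1-C3, and C8-C2 gains double-bond character, while C4-C3, C5-C8 and C2-C1 drop to single bonds. C5 bears the ester group, C3 the methoxy group and C4 the methyl group, and C1 is joined to the ring oxygen.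

The forecaster reasoned that the methoxy group would make C4 the nucleophilic end of the alkene. It reasoned that C3 would carry positive character. The forecaster mistakenly judged that C5 would be the natural acceptor site and that C1 would be the less electrophilic end of the diene; the carbonyl groups on C5 in fact make C1 the more electrophilic end. From the forecaster's premise one would expect C5-C4 to be the shorter and further advanced bond at the transition state. C1-C3 should lag well behind, since C3 should resist completing its bond early. The forecaster reasoned that the polarity match it assumed on that mistaken premise would lower the barrier, and that the lost stabilization of the pyrone ring and the new quaternary carbon at C5 would raise it. The forecaster concluded that modest bond formation and an exothermic ring closure would leave the transition state central.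

In the calculation, the path runs in one stage, and the saddle point has a single imaginary frequency of 546i cm-1. Taking the bond at the ester-bearing carbon, the optimised structure has C5-C4 at 2.23 Å at the transition state. The forecast of 2.05 Å for C5-C4 was 0.18 Å too short. At the ring-oxygen end, the computed distance is C1-C3 at 2.07 Å, and the forecast of 2.50 Å for C1-C3 was 0.43 Å too long. The imaginary mode involves both new bonds: of the stretching of the two forming bonds in the imaginary mode, C5-C4 makes up 33%, and of the stretching of the two forming bonds in the imaginary mode, C1-C3 makes up 67%. The path ends with C5-C4 at 1.57 Å at the product end of the path and C1-C3 at 1.55 Å.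

Charges are IAO charges and bond orders are Wiberg bond orders in the IAO basis, at B3LYP-D3(BJ)/def2-SVP. How far have the bonds come? The saddle point carries a bond order of 0.38 for C5-C4 at the transition state and a bond order of 0.46 for C1-C3. Within the pyrone ring, the neighbouring bonds show a bond order of 1.56 for C8-C2, a bond order of 1.26 for C5-C8 and a bond order of 1.28 for C2-C1. The alkene of partner B shows a bond order of 1.32 for C4-C3. C5-C4 stands at 41% of its change in bond order, and C1-C3 stands at 48% of its change in bond order. The calculation assigns a synchronicity of 0.92 at the transition state, and on average the two forming bonds stand at 45% of their change in bond order at the transition state. The blind forecast that the transition state would be central holds: the saddle point is central.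

The remaining question is energy. What follows is electronic energy at ωB97X-D/def2-TZVP on geometries from B3LYP-D3(BJ)/def2-SVP in the gas phase wherever nothing else is named, with each barrier counted from the complex of the two partners. The cost of reshaping the two molecules comes first: the electronic distortion energy of partner B at B3LYP-D3(BJ)/def2-SVP in the gas phase, 17.1 kcal/mol, is smaller than that of partner A, 29.7 kcal/mol. Their contact at the saddle point brings an electronic interaction energy of -29.4 kcal/mol between the two distorted partners at the transition state at B3LYP-D3(BJ)/def2-SVP in the gas phase. The step as a whole comes to a reaction energy of -15.3 kcal/mol in electronic energy between the minima at the two ends of the path at ωB97X-D/def2-TZVP//B3LYP-D3(BJ)/def2-SVP in the gas phase. The medium enters through one check: going from the gas phase to the SMD (solvation model based on density) continuum model of toluene at B3LYP-D3(BJ)/def2-SVP, in electronic energy, moves the barrier, counted from the separated molecules, by 0.9 kcal/mol, which counts as about the same. In a further check, going from the gas phase to the SMD (solvation model based on density) continuum model of acetonitrile at B3LYP-D3(BJ)/def2-SVP, in electronic energy, moves the barrier, counted from the separated molecules, by 0.7 kcal/mol, which counts as about the same.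

Last comes the barrier itself. With the saddle point and the minima on both sides kept as optimised at B3LYP-D3(BJ)/def2-SVP, the barrier in electronic energy above the complex of the two partners in the gas phase comes to 27.2 kcal/mol at B3LYP-D3(BJ)/def2-SVP, 32.2 kcal/mol at B3LYP/6-31G(d), 27.2 kcal/mol at B3LYP-D3(BJ)/6-31G(d), 29.9 kcal/mol at B3LYP-D3(BJ)/def2-TZVP and 32.0 kcal/mol at ωB97X-D/def2-TZVP. The blind forecast of 22.0 kcal/mol for the barrier in electronic energy above the complex of the two partners at ωB97X-D/def2-TZVP//B3LYP-D3(BJ)/def2-SVP in the gas phase was 10.0 kcal/mol too low.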